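How much does it cost to carry one hydrogen from one end of this chain to the other? The reaction as drawn: `C[C:1]#[N+:10][CH-:6]/[CH:8]=[C:9](/Oc1ccccc1)[CH3:7]>>C/[CH:1]=[N:10]/[CH:6]=[CH:8]\[C:9](Oc1ccccc1)=[CH2:7]`. As drawn, from left to right, this step is a [1,6] shift of hydrogen from a methyl group, cis to the dipole on the far carbon of the vinyl group, to the nitrile carbon of a C-vinyl nitrile ylide, giving a 2-azatriene.

Start with the left side. C9 carries the phenoxy group and a methyl group whose carbon is C7, and H7 is one of the three hydrogens on C7. C8 joins C9 to C6, which bears the formal negative charge. C6 is bonded to N10, the positive nitrogen, and N10 is triple-bonded to C1, which holds the other methyl group.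

The right side demands two changes at the hydrogen: H7-C1 forms and H7-C7 breaks. The chain between those atoms has to reorganise as well: C7-C9 rises to a double bond, C8-C6 rises to a double bond, C9-C8 drops to a single bond and C1-N10 drops from a triple to a double bond.

What has to be known? Do all these changes run in one sweep or in stages, and where does the hydrogen stand at the saddle point? Along the path the bonds change in one stage, and the saddle point is central.

The optimised structure places H7 between its two carbons, with 1.45 Å for H7-C1 and 1.30 Å for H7-C7 at the transition state. For scale, the path begins with an H7-C7 distance of 1.10 Å at the reactant end of the path and finishes with an H7-C1 distance of 1.11 Å at the product end of the path.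

How far has each bond come? Charges are IAO charges and bond orders are Wiberg bond orders in the IAO basis, at B3LYP-D3(BJ)/def2-SVP. H7-C1 stands at 41% of its change in bond order at the transition state, and H7-C7 stands at 42% of its change in bond order. H7-C7 and H7-C1 are about equally far along at the transition state, with a synchronicity of 0.99 at the transition state.

What about the chain at that same point? The saddle point has a C7-C9 bond order of 1.23 at the transition state, a C8-C6 bond order of 1.31 and a C9-C8 bond order of 1.47.

Does H7 pick up or shed charge on its way across? The calculation has H7 with a charge of 0.14 e at the reactant end of the path and H7 with a charge of 0.13 e at the transition state.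

Now the price, and how much of it hangs on the method. Here the level is ωB97M-V/def2-TZVP//B3LYP-D3(BJ)/def2-SVP in the gas phase, energies are told in electronic energy and a barrier is measured from the minimum at the reactant end of the path, save where something else is named. In the calculation, the barrier in electronic energy above the minimum at the reactant end of the path in the gas phase, always with the saddle point and the minima on both sides as optimised at B3LYP-D3(BJ)/def2-SVP, comes to 10.4 kcal/mol at B3LYP-D3(BJ)/def2-SVP, 12.3 kcal/mol at B3LYP/6-31G(d), 12.3 kcal/mol at M06-2X/6-31G(d), 12.2 kcal/mol at ωB97X-D/6-311+G(d,p) and 13.2 kcal/mol at ωB97M-V/def2-TZVP.

Where does the step end? The computed path closes with a reaction energy that comes to -24.8 kcal/mol between the minima at the two ends of the path, in electronic energy at ωB97M-V/def2-TZVP//B3LYP-D3(BJ)/def2-SVP in the gas phase.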